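The structures in `CC[C:3]#[N+:2][CH2-:8].CCC[C:9](C)=[CH2:4]>>CCC[C@@:9]1(C)[C:3](CC)=[N:2][CH2:8][CH2:4]1` place an ethyl group on C3, at one end of the three-atom chain C3, N2, C8. The other end, C8, is a bare methylene carrying the formal negative charge, and N2 between them carries the formal positive charge. On the partner, C9 bears a methyl group and a propyl group, while C4 is a bare methylene end.

As drawn, from left to right, this step is a 1,3-dipolar cycloaddition of a nitrile ylide to an alkene.

Two bonds form, C3-C9 and C8-C4, while C3-N2 drops from a triple to a double bond and C9-C4 drops to a single bond. The product `CCC[C@:9]1(C)[CH2:4][CH2:8][N:2]=[C:3]1CC` contains a five-membered ring. In it, C9 is a quaternary carbon.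

The forecaster reasoned that the ylide would be high in energy and would add readily even to an alkene bearing only alkyl groups. It expected the join of C3 to the doubly alkylated C9 to push the barrier up. The forecaster reasoned that the two new carbon-carbon bonds and the loss of the ylide's high energy would carry the step downhill. It expected the quaternary carbon in the new ring to offset some of that.

How high does the saddle point lie? What follows is electronic energy at ωB97M-V/def2-TZVP on geometries from B3LYP-D3(BJ)/def2-SVP in the gas phase, with each barrier counted from the separated molecules, wherever nothing else is named. The calculation finds an 8.5 kcal/mol barrier in electronic energy above the separated molecules at ωB97M-V/def2-TZVP//B3LYP-D3(BJ)/def2-SVP in the gas phase. Concerning the height of this saddle point, the blind forecast of 12.0 kcal/mol for the barrier in electronic energy above the separated molecules at ωB97M-V/def2-TZVP//B3LYP-D3(BJ)/def2-SVP in the gas phase lies 3.5 kcal/mol over the calculated value.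

Zero-point energy is the vibrational energy that a molecule keeps even at absolute zero. With this term included, the step has a 9.3 kcal/mol barrier in electronic energy with zero-point energy above the separated molecules at ωB97M-V/def2-TZVP//B3LYP-D3(BJ)/def2-SVP in the gas phase. Enthalpy comes next, with a 9.0 kcal/mol barrier in enthalpy above the separated molecules at ωB97M-V/def2-TZVP//B3LYP-D3(BJ)/def2-SVP in the gas phase. The free energy brings a 21.5 kcal/mol barrier in free energy (harmonic, 1 atm) above the separated molecules at ωB97M-V/def2-TZVP//B3LYP-D3(BJ)/def2-SVP in the gas phase. Another treatment of the low modes yields a 22.3 kcal/mol barrier in free energy (low modes after Grimme, 1 atm) above the separated molecules at ωB97M-V/def2-TZVP//B3LYP-D3(BJ)/def2-SVP in the gas phase. A change of standard state gives a 19.6 kcal/mol barrier in free energy (harmonic, 1 M) above the separated molecules at ωB97M-V/def2-TZVP//B3LYP-D3(BJ)/def2-SVP in the gas phase. With both changes in place, the step has a 20.4 kcal/mol barrier in free energy (low modes after Grimme, 1 M) above the separated molecules at ωB97M-V/def2-TZVP//B3LYP-D3(BJ)/def2-SVP in the gas phase.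

The next question concerns the level of theory. One set of structures, the saddle point and the minima on both sides as optimised at B3LYP-D3(BJ)/def2-SVP, gives a barrier in electronic energy above the separated molecules in the gas phase of 5.7 kcal/mol at B3LYP-D3(BJ)/def2-SVP, 8.1 kcal/mol at M06-2X/6-311+G(d,p), 6.2 kcal/mol at PBE0-D3(BJ)/def2-TZVP, 7.9 kcal/mol at ωB97X-D/def2-SVP and 8.5 kcal/mol at ωB97M-V/def2-TZVP. Taken singly, in electronic energy in the gas phase, the change from B3LYP-D3(BJ)/def2-SVP to M06-2X/6-311+G(d,p)//B3LYP-D3(BJ)/def2-SVP raises the barrier, counted from the separated molecules, by 2.4 kcal/mol. Likewise, in electronic energy in the gas phase, the change from B3LYP-D3(BJ)/def2-SVP to ωB97X-D/def2-SVP//B3LYP-D3(BJ)/def2-SVP raises the barrier, counted from the separated molecules, by 2.2 kcal/mol. Finally, in electronic energy in the gas phase, the change from B3LYP-D3(BJ)/def2-SVP to PBE0-D3(BJ)/def2-TZVP//B3LYP-D3(BJ)/def2-SVP moves the barrier, counted from the separated molecules, by 0.5 kcal/mol: the two values count as about the same.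

The path ends with a reaction energy that comes to -71.8 kcal/mol in electronic energy between the minima at the two ends of the path at ωB97M-V/def2-TZVP//B3LYP-D3(BJ)/def2-SVP in the gas phase. The same path shows a reaction energy that comes to -63.9 kcal/mol in electronic energy between the minima at the two ends of the path at B3LYP-D3(BJ)/def2-SVP in the gas phase. The two sides have a reaction energy that comes to -76.9 kcal/mol in electronic energy between the separate, relaxed molecules of the two sides at ωB97M-V/def2-TZVP//B3LYP-D3(BJ)/def2-SVP in the gas phase. The blind forecast of -62.0 kcal/mol for the reaction energy in electronic energy between the separate, relaxed molecules of the two sides at ωB97M-V/def2-TZVP//B3LYP-D3(BJ)/def2-SVP in the gas phase lies 14.9 kcal/mol over the calculated value.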